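What can be read off the drawings alone? The ketene `O=[C:1]=[CH2:5]` has a central carbon C1 that carries the oxygen and is doubly bonded to the methylene end C5. The diamine `NC[CH2:3][NH2:9]` has the nitrogen N9, which bears H9, next to the carbon C3, which bears H3, and beyond C3 sits a further methylene group with the second amino group. The products are `O=[CH:1][CH3:5]` and `[H]/[N:9]=[CH:3]\CN`. Two hydrogens change owners. C3-H3 breaks and C1-H3 forms. N9-H9 breaks and C5-H9 forms. C3-N9 rises to a double bond and C5-C1 drops to a single bond. The reacting atoms close a ring of six at the transition state.

What would one say with nothing but these drawings? The forecaster reasoned that H3 would travel as a hydride to C1 and that H9 would travel as a proton to C5. It reasoned that the lone pair on N9 should make H3 easy to give up, and it thought that the second amino group would only look on. The forecaster argued that aligning six atoms and breaking two bonds at once should cost something, and it expected the matched polarity of the two partners to keep that cost down. The forecaster thought that C3-H3 would have to weaken before C1-H3 could gain strength. It expected a saddle point midway along the bond changes. It also expected a single stage, though the two hydrogens might not move in perfect step.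

Before any value is quoted, the conventions have to be known. For the energies, what follows is electronic energy at B3LYP-D3(BJ)/def2-SVP in the gas phase wherever nothing else is named, with each barrier counted from the complex of the two partners. For the bonds, the bond orders are of Wiberg's kind, in the IAO basis and the charges are IAO charges.

Where do the four bonds to hydrogen stand at the reactant end of the stretch? In the calculation, at 3% of the stretch of the path in which the bonds change the electronic energy at B3LYP-D3(BJ)/def2-SVP in the gas phase is 15.5 kcal/mol above the complex of the two partners, with C1-H3 at 2.43 Å (bond order 0.01), C5-H9 at 1.89 Å (0.09), C3-H3 at 1.10 Å (0.93), N9-H9 at 1.04 Å (0.83).

Which pair of bonds moves, and when? On the sequence between the two transfers, along the path C3-H3 lags behind N9-H9. On the carbon side, along the path C5-H9 changes before C1-H3. Do the two bonds to H9 keep pace with each other? Along the path N9-H9 and C5-H9 change together. That leaves the two bonds to H3. The blind forecast that C3-H3 would change before C1-H3 along the path stays open: the calculation does not settle it.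

Where on this stretch is the top? Computed, the transition state comes at 59% of the stretch of the path in which the bonds change. The blind forecast that the transition state would be central holds: judged by how far the bond changes have come, the transition state is central.

How high is the top? The saddle point stands on a barrier in electronic energy above the complex of the two partners at B3LYP-D3(BJ)/def2-SVP in the gas phase that comes to 52.2 kcal/mol. A single-point energy on the same geometry yields a barrier in electronic energy above the complex of the two partners at ωB97M-V/def2-TZVP//B3LYP-D3(BJ)/def2-SVP in the gas phase that comes to 59.5 kcal/mol. As for the height, the blind forecast of 26.0 kcal/mol for the barrier in electronic energy above the complex of the two partners at B3LYP-D3(BJ)/def2-SVP in the gas phase was 26.2 kcal/mol too low.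

Is there any break in the sequence of bond changes? The blind forecast that the path would run in one stage holds: along the path the bonds change in one stage.

What remains is to look at the same four bonds at the product end, with H3 and H9 on their new carbons: at 99% of the stretch of the path in which the bonds change the electronic energy at B3LYP-D3(BJ)/def2-SVP in the gas phase is 30.9 kcal/mol above the complex of the two partners, with C1-H3 at 1.14 Å (bond order 0.79), C5-H9 at 1.10 Å (0.94), C3-H3 at 1.78 Å (0.10), N9-H9 at 2.13 Å (0.02).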